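Which bonds have to be made and broken in `C[CH2:9][C@H:1](CCC#N)[N+:5](C)(C)[O-:8]>>C/[CH:9]=[CH:1]\CCC#N.C[N:5](C)[OH:8]`?

The step drawn here, read from left to right, is a Cope elimination. H9-O8 forms, H9-C9 and C1-N5 break, and C9-C1 rises to a double bond. The reactant, `C[CH2:9][C@H:1](CCC#N)[N+:5](C)(C)[O-:8]`, is an amine oxide: N5 carries two methyl groups, the oxygen O8 and the carbon C1, with a formal positive charge on N5 and a formal negative charge on O8. C1 is a stereocentre as drawn, and it bears one hydrogen, C9, N5 and a chain of two methylene units that ends in the cyano group. C9 bears a methyl group and two hydrogens, one of them H9. One product is the alkene `C/[CH:9]=[CH:1]\CCC#N`, a nitrile in which the methyl group on C9 and the chain on C1 stand cis across the double bond as drawn, and C1 is no longer a stereocentre. The other product is dimethylhydroxylamine, `C[N:5](C)[OH:8]`, in which N5 and O8 carry no formal charge.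

One level serves throughout, B3LYP-D3(BJ)/def2-SVP, and the energies are electronic; the structures are the gas-phase ones throughout, and a solvent model is laid on them in single-point calculations; each barrier stands above the reactant at its lowest located minimum. This step has a barrier of 18.4 kcal/mol in the gas phase and one of 21.6 kcal/mol in a conductor-like polarizable continuum model of toluene; the shift with the change of medium is +3.2 kcal/mol. Looking at all 86 counted steps of this class, the same change of medium shifts the barrier by +2.4 kcal/mol in the median, and by +1.5 kcal/mol to +3.0 kcal/mol in eight of ten; this step belongs to those counted and lies above that span. Should a further step of the class come up, the barrier in the gas phase plus 2.4 kcal/mol serves as the estimate of the one in the conductor-like model of toluene; that estimate has a margin of 0.9 kcal/mol, the farthest that the span runs from its median; the margin speaks of the shift alone and leaves open whether the continuum model is right. For the step at hand, 18.4 kcal/mol plus 2.4 kcal/mol gives 20.8 kcal/mol, while the conductor-like model of toluene gives 21.6 kcal/mol, a distance of 0.8 kcal/mol, inside the margin; the barrier in the gas phase, left as it is, lies 3.2 kcal/mol from the value computed in the conductor-like model of toluene; a step past the span's end nearer the median may still be inside the margin, which goes by the longer side. With the geometries unchanged, a better level, ωB97M-V/def2-TZVP, gives this step a gas-phase barrier of 29.6 kcal/mol.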